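`C[C:6]1(C)[C:5](=O)[O:1][C@@H:2]1c1ccncc1`

Notes to self, reading the drawing: two methyl groups on C6, a pyridine ring and one hydrogen on C2, a carbonyl oxygen on C5, and O1 bonded to both C5 and C2. The step as drawn: `C[C:6]1(C)[C:5](=O)[O:1][C@@H:2]1c1ccncc1>>C[C:6](C)=[CH:2]c1ccncc1.O=[C:5]=[O:1]`. As drawn, from left to right, this step is a loss of carbon dioxide from a beta-lactone ([2+2] cycloreversion to an alkene). On the left stands one molecule, built on a four-membered ring of C6, C5, O1 and C2. C5 is the carbonyl carbon of the cyclic ester, and O1 is its ring oxygen. The pyridine ring joins C2 through the carbon opposite the ring nitrogen, and C2 is a stereocentre as drawn. On the right stand two separate molecules. One is the alkene that carries the pyridine ring, and C2 is no stereocentre there. The other is carbon dioxide, holding C5, O1 and the carbonyl oxygen. The four-membered ring has no counterpart on the right. Two bonds break: C6-C5 breaks, and C2-O1 breaks. No pair of atoms that was unbonded on the left is bonded on the right. C6-C2 rises to a double bond. O1-C5 rises to a double bond. The comparison is of electronic energies in the gas phase; by reaction energy is meant the difference between the separate, relaxed molecules of the two sides; both levels are run on one set of geometries, from B3LYP-D3(BJ)/def2-SVP. From B3LYP-D3(BJ)/def2-SVP to ωB97M-V/def2-TZVP this step's reaction energy goes from -10.9 kcal/mol to -9.4 kcal/mol: a shift of +1.5 kcal/mol. In this class, with 172 steps counted, the shift has its median at +1.2 kcal/mol; +0.3 kcal/mol to +1.7 kcal/mol holds eight of ten; among those counted, this step lies inside that span. For a further step in this class, the reaction energy at ωB97M-V/def2-TZVP is estimated as the one at B3LYP-D3(BJ)/def2-SVP plus 1.2 kcal/mol, give or take 0.9 kcal/mol (how far the span above reaches from its median); the margin tells how well the one level can stand in for the other in this class, not how accurate either is. On this step: -10.9 kcal/mol plus 1.2 kcal/mol gives -9.7 kcal/mol, where ωB97M-V/def2-TZVP gives -9.4 kcal/mol, a gap of 0.3 kcal/mol, inside the margin.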